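For the step `N[O:9]/[CH:2]=[C:8](/N)[C:7](N)=O>>N[O:9][C:7](N)=O.N[C:8]#[CH:2]`, how far apart lie the barriers from two kinds of calculation, and what carries over to a next step of its class? As drawn, C2 bears one hydrogen and an aminooxy group attached through O9, C8 bears an amino group, and C7, next to C8, is the carbonyl carbon of a primary amide group. This step is classed by the bonds that change in it: a carbon-oxygen bond forms, a carbon-carbon bond breaks, a carbon-oxygen bond breaks and a carbon-carbon double bond becomes a triple bond; the other members are steps that start from one molecule, taken from a public data set and computed anew, that share this pattern. Of a structure only the changing bonds, and which of them have an atom in common, decide on membership; 10 non-hydrogen atoms is the largest member's size. The reactant `N[O:9]/[CH:2]=[C:8](/N)[C:7](N)=O` is an open chain of three carbons, with a double bond between C2 and C8 and a single bond between C8 and C7. O9 and C7 have no bond to each other in this molecule. In the step, C2-O9 breaks, C7-C8 breaks and C7-O9 forms, while C8-C2 becomes a triple bond. At the saddle point the reacting atoms C2, C8, C7 and O9 form a ring of four atoms. One molecule gives two: `N[O:9][C:7](N)=O`, in which C7 now bears O9 beside its amino group and carbonyl oxygen, and `[CH:2]#[C:8]N`, in which the new triple bond joins C8, bearing the amino group, to C2, bearing the hydrogen. Geometries from B3LYP-D3(BJ)/def2-SVP; on them electronic energies in the gas phase, barriers from the minimum at the reactant end of the path. From B3LYP/def2-SVP to B3LYP-D3(BJ)/def2-SVP this step's barrier goes from 88.6 kcal/mol to 88.3 kcal/mol: by -0.3 kcal/mol. Of its class 87 steps are computed alike: for them that move has a median of +0.1 kcal/mol, and eight of ten lie between -0.6 kcal/mol and +0.7 kcal/mol: this step lies inside that span. A small median move, +0.1 kcal/mol: the allowance is what to mind; what carries over to a next step computed alike is the barrier at B3LYP/def2-SVP plus the class's median, with an allowance of 0.7 kcal/mol, as an estimate of the barrier at B3LYP-D3(BJ)/def2-SVP: the sum lay that near in eight of ten or more of the steps counted. This step itself: 88.6 kcal/mol at B3LYP/def2-SVP against 88.3 kcal/mol at B3LYP-D3(BJ)/def2-SVP, 0.3 kcal/mol apart; with the median added 88.7 kcal/mol, 0.4 kcal/mol apart: within the allowance; here the barrier at B3LYP/def2-SVP taken as it is lies nearer than the sum. This step is one of the 87 steps counted.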